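Student: When this diene closes to a four-membered ring, where along the path does the transition state lie, and how high is the barrier?

Start with what the drawing tells you. The reactant is `N/[C:7]([C:9](O)=[CH2:1])=[CH:4]\O`. Four carbons form the reacting chain. C1 is an unsubstituted methylene end. Its neighbour C9 carries a hydroxy group. C7 carries an amino group, and the other end of the chain, C4, carries one hydrogen and a second hydroxy group. The product is `N[C:7]1=[C:9](O)[CH2:1][CH:4]1O`, a ring of four carbons. To get there, C4-C1 forms as a new bond. C9-C1 drops to a single bond, C9-C7 rises to a double bond, and C7-C4 drops to a single bond. The reacting atoms at the transition state make up a ring of four atoms.

Before any number, here is how a forecaster who saw only the structures thought about it. The forecaster reasoned that this is a pericyclic ring closure with no intermediate and no charged species, so the path should run in a single stage through one transition state. The forecaster argued that the amino and hydroxy groups would stabilise the open chain and that the small ring would be costly, so the closure should be uphill. From that, it reasoned that the transition state should look like the product and would come late. On the barrier, the forecaster held that the parent closure is already costly and that the substituents would push the value upward.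

Now walk along the path. Two conventions come in here. On energies, barriers are counted from the minimum at the reactant end of the path; unless something else is named they are given in electronic energy, in the gas phase, at B3LYP-D3(BJ)/def2-SVP. On bonding, by bond order is meant the Wiberg bond order in the IAO basis.

Look at the two chain ends, C1 and C4, at a point in the opening part of the stretch: at 25% of the stretch of the path in which the bonds change the electronic energy at B3LYP-D3(BJ)/def2-SVP in the gas phase is 24.5 kcal/mol above the minimum at the reactant end of the path, with C4-C1 at 2.48 Å (bond order 0.19). Keep your eye on that same pair of atoms and ask next where the top of the path lies.

The calculation places the top as follows: the transition state comes at 56% of the stretch of the path in which the bonds change. On the position: the blind forecast that the transition state would be late does not hold: judged by how far the bond changes have come, the transition state is central.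

For the height of that top the calculation gives a barrier of 35.2 kcal/mol in electronic energy above the minimum at the reactant end of the path at B3LYP-D3(BJ)/def2-SVP in the gas phase. On the same geometries the calculation gives a barrier of 34.9 kcal/mol in electronic energy above the minimum at the reactant end of the path at ωB97M-V/def2-TZVP//B3LYP-D3(BJ)/def2-SVP in the gas phase. On the height: the blind forecast of 43.0 kcal/mol for the barrier in electronic energy above the minimum at the reactant end of the path at B3LYP-D3(BJ)/def2-SVP in the gas phase came out 7.8 kcal/mol too high.

Beyond the top, look once again at the C1 and C4 ends, now close to the product end: at 96% of the stretch of the path in which the bonds change the electronic energy at B3LYP-D3(BJ)/def2-SVP in the gas phase is 20.4 kcal/mol above the minimum at the reactant end of the path, with C4-C1 at 1.68 Å (bond order 0.89).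

What remains is your implied question of how many stages the bond changes take, and here the blind forecast that the path would run in one stage holds: along the path the bonds change in one stage.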